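Look at this step as the forecaster did: `C1C(N(C(=O)C)[C@@H](C1)C#C[CH2:9][N:7](C)C)=O.[N:6]1(C(c2ccccc2C1=O)=O)[O:3]>>C1CC(=O)N([C@@H]1C#C[CH:9][N:7](C)C)C(=O)C.[N:6]1(C(c2c(C1=O)cccc2)=O)[OH:3]`. The forecaster thought that the carbon-hydrogen bond at C9 should be unusually weak. This is a hydrogen atom transfer to the phthalimide N-oxyl radical. The forecaster was shown the drawings, the changing bonds, the method and what was asked, and no number.

What about the radical left behind at C9? The forecaster reasoned that it should draw stabilisation from the lone pair on N7 and from delocalisation into the triple bond. And the other partner? The new oxygen-hydrogen bond at O3 was thought to be fairly strong. The forecaster inferred that the transfer should be exothermic.

Now ask what the two partners do to each other. The forecaster argued that the phthalimide oxyl should be strongly electrophilic because its two carbonyl groups would pull electron density away from N6. It reasoned that charge should shift from the amine fragment to the oxyl at the saddle point, and that this should bring the barrier down.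

What about the two molecules before they react? The forecaster assumed that they should be bound to each other by dipolar contacts. It reasoned that part of this binding would be lost at the geometry needed for transfer, and that this loss should add to the barrier. The forecaster concluded with a single figure for that barrier.

And the shape of the transition state? The forecaster expected the exothermic transfer to give a slightly early transition state. It judged that the hydrogen should sit nearly central between C9 and O3. The forecaster concluded with one length for C9-H9 and one for H9-O3.

Now you can turn to the calculation. For everything that follows, the scale is gas-phase electronic energy, from the complex of both partners. Both energies and geometries rest on a neural network potential, OrbMol v2. The potential approximates ωB97M-V/def2-TZVPD. A small network taught on like steps at the potential's target DFT level adjusted the electronic energies and left the geometries unchanged.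

How high is the step? The computation yields an activation barrier of 11.1 kcal/mol. The blind forecast of 9.0 kcal/mol for the barrier was 2.1 kcal/mol too low. And the energy balance? Next comes a -7.5 kcal/mol reaction energy from start to end of the path, the products staying together as one complex. Only one starting conformer and arrangement of the partners was followed.

Turn to the geometry, one bond at a time, and read each list as reactant, transition state, product. Two neighbouring bonds change in length too. C9-N7 comes out with a C9-N7 distance of 1.46 Å at the reactant end, a C9-N7 distance of 1.41 Å at the saddle point and a C9-N7 distance of 1.37 Å at the path's product end. N6-O3 shows N6-O3 of length 1.25 Å at the reactant end, an N6-O3 distance of 1.31 Å at the saddle and an N6-O3 distance of 1.36 Å at the path's product end.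

What about the bond that breaks? The optimised structures have C9-H9 at 1.10 Å at the start of the path and a C9-H9 distance of 1.22 Å in the transition state. The forecast of 1.25 Å for C9-H9 was 0.03 Å too long.

And the bond that forms? The calculation gives H9-O3 at 0.98 Å at the product end of the path and an H9-O3 distance of 1.41 Å at the transition state. The forecast of 1.29 Å for H9-O3 came out 0.12 Å too short. Zero-point energy is left out of the electronic energies, and a hydrogen moves in this step.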